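The bonds to be made and broken can be read off the reaction as drawn, `N#CC[C:7](/[CH:1]=[CH:4]/COC[CH:9]=[CH2:6])=[CH2:5]>>N#CC[C:7]1=[CH:1][C@H:4]2COC[C@@H:9]2[CH2:6][CH2:5]1`. C4-C9 forms and C5-C6 forms, both between carbon atoms. C4-C1 drops to a single bond, as do C7-C5 and C9-C6, and C1-C7 rises to a double bond. No atom loses a neighbour anywhere in the molecule: the chain carrying the ether oxygen stays intact, and the cyano group with its methylene stays on C7. Counting round the drawing of the product, C7, C1, C4, C9, C6 and C5 make up a six-membered ring, whose one double bond lies between C1 and C7. The ether chain links C4 to C9, so the new bond C4-C9 also closes a five-membered ring containing the oxygen, and the two rings share that bond. As drawn, from left to right, this step is an intramolecular Diels-Alder reaction.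

The saddle point and the minima on both sides were optimised at B3LYP-D3(BJ)/def2-SVP, and at that saddle point the ring fusion at C4-C9 is trans. Every other level below is a single point on those same geometries. What barrier does this step have at the level of its own geometry, what reaction energy, and how far do the numbers differ at the other levels? Here the level is B3LYP-D3(BJ)/def2-SVP in the gas phase, energies are told in electronic energy and a barrier is measured from the reactant at its lowest located minimum, save where something else is named. On that footing the calculation gives a barrier of 22.4 kcal/mol at B3LYP-D3(BJ)/def2-SVP in the gas phase, in electronic energy, above the reactant at its lowest located minimum. The step as a whole has a -34.0 kcal/mol reaction energy at B3LYP-D3(BJ)/def2-SVP in the gas phase, in electronic energy, between the reactant and the product, each at its lowest located minimum.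

The next level in the series, B3LYP/def2-SVP, carries no dispersion term. On the same geometries it comes to a barrier of 28.0 kcal/mol at B3LYP/def2-SVP//B3LYP-D3(BJ)/def2-SVP in the gas phase, in electronic energy, above the reactant at its lowest located minimum. For the step as a whole the figure is a -31.0 kcal/mol reaction energy at B3LYP/def2-SVP//B3LYP-D3(BJ)/def2-SVP in the gas phase, in electronic energy, between the reactant and the product, each at its lowest located minimum. At B3LYP-D3(BJ)/def2-SVP, in electronic energy, the D3(BJ) dispersion term lowers the barrier, counted from the reactant at its lowest located minimum, by 5.6 kcal/mol.

What does M06-2X/6-31G(d) give on the same geometries? Those geometries yield a barrier of 24.8 kcal/mol at M06-2X/6-31G(d)//B3LYP-D3(BJ)/def2-SVP in the gas phase, in electronic energy, above the reactant at its lowest located minimum. Beside it stands a -39.2 kcal/mol reaction energy at M06-2X/6-31G(d)//B3LYP-D3(BJ)/def2-SVP in the gas phase, in electronic energy, between the reactant and the product, each at its lowest located minimum. From B3LYP-D3(BJ)/def2-SVP to M06-2X/6-31G(d)//B3LYP-D3(BJ)/def2-SVP the barrier, counted from the reactant at its lowest located minimum, rises by 2.4 kcal/mol; both barriers are in electronic energy in the gas phase.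

Two levels remain, sharing one functional and differing in basis set. One of the pair, ωB97X-D/def2-SVP, comes on the same geometries to a barrier of 26.0 kcal/mol at ωB97X-D/def2-SVP//B3LYP-D3(BJ)/def2-SVP in the gas phase, in electronic energy, above the reactant at its lowest located minimum. Its companion figure is a -42.4 kcal/mol reaction energy at ωB97X-D/def2-SVP//B3LYP-D3(BJ)/def2-SVP in the gas phase, in electronic energy, between the reactant and the product, each at its lowest located minimum. From B3LYP-D3(BJ)/def2-SVP to ωB97X-D/def2-SVP//B3LYP-D3(BJ)/def2-SVP the barrier, counted from the reactant at its lowest located minimum, rises by 3.6 kcal/mol; both barriers are in electronic energy in the gas phase. The other of the pair, on the same geometries, gives a barrier of 27.7 kcal/mol at ωB97X-D/6-311+G(d,p)//B3LYP-D3(BJ)/def2-SVP in the gas phase, in electronic energy, above the reactant at its lowest located minimum. For the step as a whole it gives a -37.3 kcal/mol reaction energy at ωB97X-D/6-311+G(d,p)//B3LYP-D3(BJ)/def2-SVP in the gas phase, in electronic energy, between the reactant and the product, each at its lowest located minimum. From B3LYP-D3(BJ)/def2-SVP to ωB97X-D/6-311+G(d,p)//B3LYP-D3(BJ)/def2-SVP the barrier, counted from the reactant at its lowest located minimum, rises by 5.3 kcal/mol; both barriers are in electronic energy in the gas phase.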